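`N#C/[C:8](=[CH:5]/[CH:2]=[CH2:6])[CH:7]=[CH2:4]>>N#C[C:8]1=[CH:7][CH2:4][CH2:6][CH:2]=[CH:5]1`

`C/[C:8](=[CH:5]/[CH:2]=[CH2:6])[CH:7]=[CH2:4]>>C[C:8]1=[CH:7][CH2:4][CH2:6][CH:2]=[CH:5]1`

As drawn, from left to right, either reaction is a 6 pi electrocyclic ring closure.

Both reactions share one carbon skeleton and one set of bond changes: each starts from an open-chain triene whose six chain carbons run C4, C7, C8, C5, C2, C6, with double bonds drawn at C7-C4, C5-C8 and C6-C2. The two methylene ends, C4 and C6, join, and C6-C4 forms as the one new bond. No bond of the chain breaks outright: C7-C4, C5-C8 and C6-C2 each drops to a single bond, while C8-C7 and C2-C5 each rises to a double bond. The two members differ in the group on C8: the cyano member carries a cyano group there, the methyl member a methyl group. C8 is an interior atom of the chain and forms no new bond; it is bonded to C7, which is in turn bonded to C4, an atom of the new bond. Each product is a cyclohexadiene, a six-membered carbon ring with the group on a ring double bond.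

The two barriers have the same kind of zero: the reactant at its lowest located minimum; both levels use one set of geometries, optimised at B3LYP-D3(BJ)/def2-SVP; which barrier is the lower is said only for gaps over 1.0 kcal/mol; the kind of energy and the medium stay the same throughout: electronic energy, in the gas phase.

At M06-2X/def2-TZVP one finds a barrier of 30.3 kcal/mol for the cyano member and of 31.4 kcal/mol for the methyl member; between the two lies a gap of 1.1 kcal/mol, the cyano member being the lower.

The barriers at ωB97M-V/def2-TZVP are 30.1 kcal/mol for the cyano member and 31.0 kcal/mol for the methyl member; with 0.9 kcal/mol between the two, the barriers are too close to call.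

The barriers move by -0.2 kcal/mol for the cyano member and by -0.4 kcal/mol for the methyl member between M06-2X/def2-TZVP and ωB97M-V/def2-TZVP; the gap between the two, counted as the methyl member's barrier less the cyano member's, changes from +1.1 kcal/mol to +0.9 kcal/mol, by 0.2 kcal/mol.

For the 108 pairs counted in this class, which 88 reactions make up, by size, the median move is 0.2 kcal/mol for a barrier and 0.3 kcal/mol for a gap, and eight gaps of ten move by 0.4 kcal/mol or less; counted over the 64 pairs whose gap is called at M06-2X/def2-TZVP: the same order at ωB97M-V/def2-TZVP in 50, the other order in none, too close to call in 14; the count takes in this pair too.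

Turning to a further pair of the class, take the gap at M06-2X/def2-TZVP as the estimate of the gap at ωB97M-V/def2-TZVP, usually to within 0.4 kcal/mol; a barrier's own median move, 0.2 kcal/mol, does not exceed a gap's 0.3 kcal/mol; none of these numbers says how accurate either level is.

This pair's own move of the gap, 0.2 kcal/mol, lies within the 0.4 kcal/mol that covers eight cases of ten; the pair's order, called at M06-2X/def2-TZVP, comes too close to call at ωB97M-V/def2-TZVP.

How often such an estimate holds was counted on some computed cases of the class; for further cases it may hold less often.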